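I start with what is drawn. The phenoxy member is `C[C:5]1(C)[O:7][CH:8]=[C:1]1Oc1ccccc1>>C[C:5](C)=[C:1](Oc1ccccc1)[CH:8]=[O:7]`. The propanoyl member is `CCC(=O)[C:1]1=[CH:8][O:7][C:5]1(C)C>>CCC(=O)[C:1]([CH:8]=[O:7])=[C:5](C)C`. Each reactant holds a four-membered ring. I walk round it: C1, C8, O7, C5, and back to C1. C5 carries two methyl groups. C8 carries one hydrogen. C1 carries the group that I vary: the phenoxy group in one member, the propanoyl group in the other. Everything else is the same.

Now the change in bonds. O7-C5 breaks and the ring opens. C1-C5 rises to a double bond. O7-C8 rises to a double bond. C8-C1 drops to a single bond. I place the varied group against this. It stands on C1, and C1 is bonded to C5, the carbon that loses O7. The group sits next to an atom that loses a bond, and off the breaking bond itself.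

I have three questions. How high is the barrier in each member? How far has O7-C5 come at each transition state? What charge sits on C5 and on O7 there?

I take the barrier now, and I need a convention for it: the setting, unless another is named: electronic energy, ωB97M-V/def2-TZVP//B3LYP-D3(BJ)/def2-SVP, the gas phase; a barrier is measured from the reactant at its lowest located minimum. In the calculation, going from the propanoyl member to the phenoxy member raises the barrier in electronic energy above the reactant at its lowest located minimum at ωB97M-V/def2-TZVP//B3LYP-D3(BJ)/def2-SVP in the gas phase by 5.0 kcal/mol, from 23.5 kcal/mol to 28.5 kcal/mol.

Now I look at each transition state. I fix my terms for this part: the charges are IAO charges and the bond orders are of Wiberg's kind, in the IAO basis, at B3LYP-D3(BJ)/def2-SVP. O7-C5 is the one bond drawn as breaking, and I take it now. How far along is it? The share of its change in bond order that O7-C5 has made at the transition state of the phenoxy member, 52%, is smaller than that at the transition state of the propanoyl member, 63%. Where does each saddle point stand on the path? The transition state of the propanoyl member is late, while the transition state of the phenoxy member is central.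

C5 is the carbon next to the varied group, and it is one end of the breaking bond. I ask for its charge. The charge on C5 at the transition state of the propanoyl member, 0.31 e, is more positive than that at the transition state of the phenoxy member, 0.24 e. O7 is the other end. The charge on O7 at the transition state of the propanoyl member, -0.45 e, and that at the transition state of the phenoxy member, -0.46 e, are about the same.

Both products are open chains, with an aldehyde at C8 and a double bond from C1 to C5. Where does each step end? The reaction energy in electronic energy between the reactant and the product, each at its lowest located minimum at ωB97M-V/def2-TZVP//B3LYP-D3(BJ)/def2-SVP in the gas phase for the propanoyl member, -12.9 kcal/mol, is higher than that for the phenoxy member, -25.2 kcal/mol. I set the two barriers side by side once again: the barrier in electronic energy above the reactant at its lowest located minimum at B3LYP-D3(BJ)/def2-SVP in the gas phase for the phenoxy member, 24.8 kcal/mol, is higher than that for the propanoyl member, 19.7 kcal/mol.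

Does the barrier go along with the share of change in the breaking bond at the transition state?

In this pair the lower barrier in electronic energy above the reactant at its lowest located minimum at ωB97M-V/def2-TZVP//B3LYP-D3(BJ)/def2-SVP in the gas phase goes with the larger share of its change in bond order that O7-C5 has made at the transition state.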